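Read the two partners as drawn. In `c1ccc([C:5]#[N+:7][CH2-:2])cc1` a phenyl group sits on C5, N7 carries the formal positive charge, and C2 at the other end is a methylene carbon with the formal negative charge. In `c1coc([C:9]#[CH:4])c1` a furyl group sits on C9, and C4, the other carbon of the triple bond, carries a single hydrogen. That gives a substituted and an unsubstituted carbon on each partner, and two ways to pair them up.

Two bonds form on either path, and the three atoms of one partner and the two of the other end up in a five-membered ring. The substituted carbon at substituted carbon path joins C5 to C9 and C2 to C4: `c1ccc([C:5]#[N+:7][CH2-:2])cc1.c1coc([C:9]#[CH:4])c1>>c1ccc([C:5]2=[N:7][CH2:2][CH:4]=[C:9]2c2ccco2)cc1`. That product is `[CH:4]1=[C:9](c2ccco2)[C:5](c2ccccc2)=[N:7][CH2:2]1`, with the furyl-bearing carbon next to the phenyl-bearing carbon. The substituted carbon at unsubstituted carbon path joins C5 to C4 and C2 to C9: `c1ccc([C:5]#[N+:7][CH2-:2])cc1.c1coc([C:9]#[CH:4])c1>>c1ccc([C:5]2=[N:7][CH2:2][C:9](c3ccco3)=[CH:4]2)cc1`. That product is `[CH:4]1=[C:9](c2ccco2)[CH2:2][N:7]=[C:5]1c1ccccc1`, with the methylene carbon C2 next to the furyl-bearing C9. On both paths the triple bond between C4 and C9 drops to a double bond, and so does the one between C5 and N7.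

From these drawings alone, which pairing should have the lower barrier? The forecaster reasoned that C5 would be the reactive end of the dipole. It thought that the furyl group would shift the accepting orbital toward the bare C4 and leave C9 the less electrophilic end. The forecaster argued that this electronic match would join C5 to C4 and C2 to C9. It reasoned that the phenyl and furyl rings would come into contact on a path forming C5-C9, while a furyl group next to the small methylene end would cost nothing. The forecaster expected that the substituted carbon at unsubstituted carbon path would have the lower barrier.

Barriers are counted from the separated molecules; unless something else is named they are given in electronic energy, in the gas phase, at ωB97M-V/def2-TZVP//B3LYP-D3(BJ)/def2-SVP. The blind forecast that the substituted carbon at unsubstituted carbon path would have the lower barrier does not hold: the barrier in electronic energy above the separated molecules at ωB97M-V/def2-TZVP//B3LYP-D3(BJ)/def2-SVP in the gas phase on the substituted carbon at unsubstituted carbon path, 5.9 kcal/mol, and that on the substituted carbon at substituted carbon path, 5.5 kcal/mol, are about the same.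

What do the two saddle points look like? Bond orders are Wiberg bond orders in the IAO basis, at B3LYP-D3(BJ)/def2-SVP. Take the pairing of C5 with C9. Its transition state has lengths of 2.51 Å for C5-C9 and 2.45 Å for C2-C4 at the transition state of the substituted carbon at substituted carbon path. In bond order, the two forming bonds have made 19% of their change in bond order on average, and the same structure comes with a synchronicity of 0.86 at the transition state of the substituted carbon at substituted carbon path.

Now the pairing of C5 with C4. C2-C9 at the transition state of the substituted carbon at unsubstituted carbon path, 2.61 Å, is longer than C5-C4, 2.44 Å. In bond order, at the transition state of the substituted carbon at unsubstituted carbon path, C5-C4 and C2-C9 are about equally far along. The two forming bonds have made 17% of their change in bond order on average at the transition state of the substituted carbon at unsubstituted carbon path, and the same structure comes with a synchronicity of 0.92 at the transition state of the substituted carbon at unsubstituted carbon path.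

With both saddle points in hand, set them side by side. The mean share of their change in bond order that the two forming bonds have made at the transition state of the substituted carbon at unsubstituted carbon path, 17%, and that at the transition state of the substituted carbon at substituted carbon path, 19%, are about the same. On the balance between the two forming bonds, the synchronicity at the transition state of the substituted carbon at substituted carbon path, 0.86, is smaller than that at the transition state of the substituted carbon at unsubstituted carbon path, 0.92. The transition state is early in both paths.

How do the two barriers stand next to each other? The barrier in electronic energy above the separated molecules at ωB97M-V/def2-TZVP//B3LYP-D3(BJ)/def2-SVP in the gas phase of the substituted carbon at substituted carbon path and that of the substituted carbon at unsubstituted carbon path lie 0.4 kcal/mol apart, which counts as about the same. The substituted carbon at substituted carbon path and the substituted carbon at unsubstituted carbon path lie too close to name a winner. For a second pair of barriers, the barrier in electronic energy above the separated molecules at B3LYP-D3(BJ)/def2-SVP in the gas phase on the substituted carbon at unsubstituted carbon path, 2.8 kcal/mol, and that on the substituted carbon at substituted carbon path, 2.8 kcal/mol, are about the same.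

Each path then runs on to its five-membered ring, and the two products can be set side by side as well. The reaction energy in electronic energy between the separate, relaxed molecules of the two sides at ωB97M-V/def2-TZVP//B3LYP-D3(BJ)/def2-SVP in the gas phase on the substituted carbon at substituted carbon path, -96.8 kcal/mol, is higher than that on the substituted carbon at unsubstituted carbon path, -100.2 kcal/mol.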